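`C[C:5](=O)[NH:7][CH:2]=O`

The ring of four atoms in which the bonds change, C5, N7, C2 and H2, stands at the saddle point of the step `C[C:5](=O)[NH:7][CH:2]=O>>C[CH:5]=O.O=[C:2]=[NH:7]`. The bonds that change in this step: a carbon-hydrogen bond forms, a carbon-hydrogen bond breaks, a carbon-nitrogen bond breaks and a carbon-nitrogen single bond becomes a double bond; the members of its class, steps that start from one molecule, drawn from two public data sets and recomputed here, share this pattern. Membership goes by the changing bonds and by which of them share an atom, not by what else the molecule bears; the largest member has 10 non-hydrogen atoms.

The reactant `C[C:5](=O)[NH:7][CH:2]=O` is a neutral imide, and its nitrogen, N7, stands between two carbonyl carbons and bears one hydrogen of its own. C5 is the carbon of the acetyl group: it bears a methyl group and a doubly bonded oxygen, and its third neighbour is N7. C2 is the carbon of the formyl group: it bears a doubly bonded oxygen, N7 and the hydrogen H2. Each of the four reacting atoms stands in two of the changing bonds. H2 changes carbon, as C2-H2 breaks and C5-H2 forms. C5-N7 breaks, which parts the one molecule into two, and N7-C2 rises to a double bond. The new molecules are acetaldehyde, `C[CH:5]=O`, where C5 now bears the former H2 in place of N7, and isocyanic acid, `[NH:7]=[C:2]=O`, where C2 bears two double bonds, one to N7 and one to oxygen, and N7 bears a single hydrogen.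

B3LYP-D3(BJ)/def2-SVP, gas phase, for energies, geometries and harmonic frequencies alike; in this class one molecule passes through the saddle point, and both barriers count from the minimum at the reactant end of the path. The zero-point energy is the vibrational energy left at absolute zero; the saddle point's share less the starting point's is added to the electronic barrier. The electronic barrier of this step, 70.4 kcal/mol, becomes 66.2 kcal/mol with zero-point energy: the correction amounts to -4.2 kcal/mol. Counted over 83 of the class's steps, the correction has a median of -4.1 kcal/mol; the middle four fifths reach from -5.1 kcal/mol to -3.6 kcal/mol; the step told here lies inside that range. Taking 4.1 kcal/mol off the electronic barrier of each of these steps gave the one with zero-point energy to within 1.0 kcal/mol in at least four cases in five: the margin to keep. What the median correction gives here, 66.3 kcal/mol, misses the computed 66.2 kcal/mol by 0.1 kcal/mol: inside the margin.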